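`Cl[C:7]#[N+:3][O-:4].CO/[CH:2]=[CH:1]/[N+](=O)[O-]`

Looking at the two drawings on the board, the forecaster thought at once of a cycloaddition that would close a ring in a single transition state. Let us retell that reasoning before we look at any number.

The forecaster reasoned that the methoxy group on C2 and the nitro group on C1 would polarise the alkene. It reasoned that C2 would carry the positive end and that C1 would carry the negative end. The dipole was pictured the other way round in the forecaster's view, with C7 expected to accept electrons and O4 expected to give them. The forecaster argued that each new contact would therefore join matched ends, and that this should keep the barrier down. It thought that the methoxy group and the chlorine would each take back some of that advantage. The forecaster expected the carbon-carbon contact to be the tighter of the two at the saddle point, and it expected the oxygen-carbon contact to be the wider one. The forecaster also reasoned that two new sigma bonds paid for with pi bonding should release a great deal of energy. From that it inferred a saddle point that would come early, with long forming bonds.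

Now we name the players, and then we go through the computed results one question at a time. In the calculation, partner A is `[O-:4][N+:3]#[C:7]Cl`, which bears N3, O4 and C7, and partner B is `CO/[CH:2]=[CH:1]/[N+](=O)[O-]`, which bears C1 and C2. As drawn, C7-C1 forms and O4-C2 forms, so a five-membered ring with one nitrogen and one oxygen closes in the product. Chlorine stays on C7, the nitro group stays on C1 and the methoxy group stays on C2.

We start with geometry, and with the carbon-carbon contact. The optimised saddle point has C7-C1 at 2.25 Å at the transition state. On that distance, the forecast of 2.15 Å for C7-C1 came out 0.10 Å too short, which counts as a hit. The other contact we want is the one from oxygen, and there we find O4-C2 at 2.39 Å. The forecast of 2.45 Å for O4-C2 came out 0.06 Å too long, which counts as a hit. For scale we write beside them the lengths of the finished ring, which has C7-C1 at 1.50 Å at the product end of the path and O4-C2 at 1.45 Å.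

Next we ask what it costs to bring the two molecules into that shape. One convention before we write any energy on the board: unless something else is named, an energy here is an electronic energy at ωB97M-V/def2-TZVP on geometries from B3LYP-D3(BJ)/def2-SVP in the gas phase, and a barrier is counted from the separated molecules. The bending of the two molecules is split unevenly, since the electronic distortion energy of partner B at B3LYP-D3(BJ)/def2-SVP in the gas phase, 5.6 kcal/mol, is smaller than that of partner A, 14.2 kcal/mol. Against that cost the calculation sets an electronic interaction energy of -16.1 kcal/mol between the two distorted partners at the transition state at B3LYP-D3(BJ)/def2-SVP in the gas phase. For the whole reaction we obtain a reaction energy in electronic energy between the separate, relaxed molecules of the two sides at ωB97M-V/def2-TZVP//B3LYP-D3(BJ)/def2-SVP in the gas phase that comes to -56.6 kcal/mol.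

How high is the climb itself? Computed on these geometries, it comes out as a barrier of 8.4 kcal/mol in electronic energy above the separated molecules at ωB97M-V/def2-TZVP//B3LYP-D3(BJ)/def2-SVP in the gas phase. Set against that value, the blind forecast of 12.5 kcal/mol for the barrier in electronic energy above the separated molecules at ωB97M-V/def2-TZVP//B3LYP-D3(BJ)/def2-SVP in the gas phase came out 4.1 kcal/mol too high.

What remains is the place of the saddle point along the path, and for that we need bond orders. A word on what they mean: by bond order is meant the Wiberg bond order in the IAO basis, by charge the IAO charge, at B3LYP-D3(BJ)/def2-SVP. At the saddle point C7-C1 has covered 25% of the way to its product bond order at the transition state, and O4-C2 has covered 19% of the way to its product bond order. Across the pair, the two forming bonds have made 22% of their change in bond order on average. As for where this puts the saddle point, the blind forecast that the transition state would be early holds: the saddle point is early.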